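In the reaction `C/[N+:4]([O-:5])=[CH:9]/C1CC1.N#CC[CH:2]=[CH2:7]>>C[N:4]1[O:5][CH2:7][C@H:2](CC#N)[C@H:9]1C1CC1`, the nitrone carries a methyl group on N4 and a cyclopropyl ring on C9, and C9 also bears one hydrogen. N4 holds the formal positive charge, O5 the formal negative one, and the chain O5, N4, C9 offers its two ends, O5 and C9, to a partner. That partner is a terminal alkene: C7 is a bare methylene end, and C2 bears one hydrogen and a cyanomethyl arm, a methylene group capped by the cyano group. The cyano group thus stands one carbon away from C2, and its triple bond is carried through to the product as drawn. The cyclopropyl ring, a three-membered ring attached directly to C9, also stays whole in the product. Which ends pair up is read off the product: O5 is joined to C7 and C9 to C2, so the methylene end of the alkene lands on oxygen and its substituted carbon lands on the carbon of the nitrone. The product is a saturated five-membered ring of N4, O5, C7, C2 and C9, with the methyl group still on N4. The cyanomethyl arm on C2 and the cyclopropyl ring on C9 stand on neighbouring ring atoms, and both of these atoms are stereocentres as drawn. Two new bonds close this ring, and the formal charges on N4 and O5 are gone. The transition state of the step is endo, and at that saddle point the reacting atoms form a ring of five atoms. How high is the barrier to reach it? No structure was relaxed in a solvent: each number there rests on single points at the gas-phase geometries and is set against the gas phase; energies are electronic, at B3LYP-D3(BJ)/def2-SVP, the barrier counted from the complex of the two partners; 0.5 kcal/mol or less counts as about the same. For this step the calculation gives a barrier of 17.0 kcal/mol in the gas phase. With the conductor-like model, acetonitrile raises the barrier by 1.4 kcal/mol; toluene raises it by 0.8 kcal/mol. With SMD, acetonitrile raises the barrier by 1.0 kcal/mol; toluene raises it by 0.9 kcal/mol. For each solvent the two continuum models, the conductor-like one and SMD, give barriers within 0.5 kcal/mol of each other. By charge is meant the IAO charge. The labelled atoms are N4, O5 and C9 of the nitrone and C2 and C7 of the alkene; at them C9-C2 and O5-C7 form, and C9-N4 and C2-C7 each drop to a single bond. At the transition state the labelled atoms bear 0.28 e less charge, signs aside, than at the reactant end of the path. In every 100 steps computed alike whose labelled atoms bear over 0.10 e less charge, signs aside, at the transition state, acetonitrile in the conductor-like model lowers the barrier in 31, raises it in 34 and leaves it about the same in 35: this step belongs to the 34 with the higher barrier; in SMD acetonitrile raises this step's barrier.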